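The first look goes to the drawn reaction: `O=[S:9]1(=O)[CH2:4][CH:2]=[CH:3][CH:6]=[C:8](C2OCCO2)[CH2:5]1>>O=[S:9]=O.C1COC([C:8](/[CH:6]=[CH:3]\[CH:2]=[CH2:4])=[CH2:5])O1`. The forecaster thought that sulfur would leave in one event and that the electrons of the two breaking bonds would flow into the ring's diene. The ring of the reactant has seven atoms: S9, C4, C2, C3, C6, C8 and C5. S9 is joined to the two methylene carbons C4 and C5, the ring carries double bonds at C2-C3 and C6-C8, and a dioxolane ring stands on C8. C4-S9 and C5-S9 break, C4-C2, C3-C6 and C8-C5 rise to double bonds, and C2-C3 and C6-C8 drop to single bonds.

The step drawn here, read from left to right, is a cheletropic loss of sulfur dioxide from a 2,7-dihydrothiepine 1,1-dioxide to a hexa-1,3,5-triene whose middle double bond is cis along the chain.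

The forecaster argued that the gain of conjugation in the triene and the stable small molecule set free would keep the barrier down. The forecaster argued that the sulfur-oxygen bonds would need no reorganisation and that the sulfonyl group would carry electron density away smoothly. The substituted carbon C8 is the neighbour of C5. The forecaster reasoned that the new double bond at C5 would grow on a more substituted centre and that this centre would be slightly better stabilised. The forecaster expected C5-S9 to be the longer of the two carbon-sulfur bonds at the transition state on that account. Both bonds should be stretched past their normal length and still be far from broken, and the forecaster concluded that the transition state would be central. The forecaster guessed a value for the barrier and one for each distance on these lines.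

The calculation now takes over. What follows is electronic energy at ωB97M-V/def2-TZVP on geometries from B3LYP-D3(BJ)/def2-SVP in the gas phase wherever nothing else is named, with each barrier counted from the minimum at the reactant end of the path. The path runs in one stage. The climb comes out as a barrier of 36.6 kcal/mol in electronic energy above the minimum at the reactant end of the path at ωB97M-V/def2-TZVP//B3LYP-D3(BJ)/def2-SVP in the gas phase. The blind forecast of 27.0 kcal/mol for the barrier in electronic energy above the minimum at the reactant end of the path at ωB97M-V/def2-TZVP//B3LYP-D3(BJ)/def2-SVP in the gas phase lies 9.6 kcal/mol under the calculated value. The balance of the step is a 24.6 kcal/mol reaction energy in electronic energy between the minima at the two ends of the path at ωB97M-V/def2-TZVP//B3LYP-D3(BJ)/def2-SVP in the gas phase.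

Next come the distances. The optimised structure opens with a C4-S9 distance of 1.85 Å at the reactant end of the path and reaches a C4-S9 distance of 2.51 Å at the transition state. The forecast of 2.35 Å for C4-S9 is 0.16 Å shorter than the calculated value. The other breaking bond runs from a C5-S9 distance of 1.84 Å at the reactant end of the path to a C5-S9 distance of 2.23 Å at the transition state. The forecast of 2.45 Å for C5-S9 is 0.22 Å longer than the calculated value. The forecast that C5-S9 would be the longer of the two bonds at the transition state does not hold: C4-S9 is the longer.

How far has the electronic change come at the saddle point? Bond orders are Wiberg bond orders in the IAO basis and charges are IAO charges, at B3LYP-D3(BJ)/def2-SVP. The sulfur atom enters with S9 with a charge of 1.91 e at the reactant end of the path and arrives at S9 with a charge of 1.47 e at the transition state. One methylene carbon goes from C4 with a charge of -0.44 e at the reactant end of the path to C4 with a charge of -0.30 e at the transition state. The other goes from C5 with a charge of -0.44 e at the reactant end of the path to C5 with a charge of -0.34 e at the transition state. The breaking bonds appear as C4-S9 with a bond order of 0.21 and C5-S9 with a bond order of 0.35. The bonds that are double in the triene appear as C4-C2 with a bond order of 1.58, C3-C6 with a bond order of 1.52 and C8-C5 with a bond order of 1.42. The two double bonds of the ring appear as C2-C3 with a bond order of 1.31 and C6-C8 with a bond order of 1.32. The saddle point has a single imaginary frequency of 263i cm-1. Of the stretching of the two breaking bonds in the imaginary mode, C4-S9 makes up 40%; of the stretching of the two breaking bonds in the imaginary mode, C5-S9 makes up 60%. C4-S9 has made 72% of its change in bond order at the transition state, and C5-S9 has made 58% of its change in bond order. On average the two breaking bonds stand at 65% of their change in bond order. The blind forecast that the transition state would be central does not hold: the transition state is late.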